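Begin with the drawing: `c1c(ccc(c1C(c1ccc(cc1)OCC(N(c1c(C)ccc([c:6]1)C#N)C[CH:7]=[CH2:4])=O)=O)Br)Cl>>c1(C)c2N(C(COc3ccc(C(c4cc(Cl)ccc4Br)=O)cc3)=O)C[C@H:7]([CH2:4])[c:6]2c(C#N)cc1`. C6 is a ring carbon that carries the unpaired electron and no hydrogen. Its two ring neighbours bear the cyano group and the nitrogen, and the next ring carbon beyond that nitrogen carries a methyl group. The nitrogen also bears the amide carbonyl, with its long aryloxy chain, and the allyl group. One methylene links that nitrogen to C7, the inner alkene carbon, and C4 is the terminal methylene of the alkene.

The change drawn is a closure of a five-membered ring by an aryl radical onto an allyl group.

What has to change? C7-C6 forms, and C4-C7 drops to a single bond. In the product as drawn, the unpaired electron sits on C4. Nothing in the drawing says how close C6 and C7 must come at the saddle point, or how much C4-C7 has changed there. Those lengths have to be known, so take the reactant as the reference: it has C4-C7 of length 1.32 Å at the reactant end.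

And the saddle point? The computation returns C7-C6 at 2.37 Å in the transition state and C4-C7 at 1.34 Å in the transition structure. The closed ring shows C7-C6 at 1.52 Å at the path's product end and C4-C7 at 1.48 Å at the end of the path.

Geometry says nothing about height, and a sceptic asks what the numbers rest on. A neural network potential named OrbMol v2 provided both energies and geometries. Now the energies: the scale is gas-phase electronic energy, from the minimum at the start of the path.

How high is the step? The calculation shows a barrier of 1.4 kcal/mol. And where does it finish? The ring closure comes with a -35.9 kcal/mol reaction energy, from one end of the path to the other. The path was followed from a single starting conformer. The potential imitates ωB97M-V in def2-TZVPD.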